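`CC(C)[C:7](C)=[C:4]=O.COC[CH:2]=[O:9]`

Two bonds have to form, C7-C2 and C4-O9, and nothing breaks outright: C7-C4 drops to a single bond and C2-O9 drops to a single bond. The ketene `C[C:7](=[C:4]=O)C(C)C` carries a methyl group and an isopropyl group on C7, and the aldehyde `COC[CH:2]=[O:9]` carries a methoxymethyl group on C2. The drawn product `COC[C@H]1OC(=O)[C@@]1(C)C(C)C` has a four-membered ring.

Anyone planning this reaction wants to know what it costs to get over the saddle point on the way to that ring. How high is it? Counted from where? Does the number move when the method changes, and when the molecules are given surroundings?

Unless something else is named, an energy here is an electronic energy at ωB97M-V/def2-TZVP on geometries from B3LYP-D3(BJ)/def2-SVP in the gas phase, and a barrier is counted from the separated molecules. On that footing the calculation finds a 25.9 kcal/mol barrier in electronic energy above the separated molecules at ωB97M-V/def2-TZVP//B3LYP-D3(BJ)/def2-SVP in the gas phase.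

That count starts with the ketene and the aldehyde as separate molecules. A second place to start lies at the reactant end of the path. Counted from there, the same saddle point carries a 30.9 kcal/mol barrier in electronic energy above the complex of the two partners at ωB97M-V/def2-TZVP//B3LYP-D3(BJ)/def2-SVP in the gas phase.

The method that built the geometries allows the same comparison of the two starting points: counted from the complex of the two partners the barrier in electronic energy at B3LYP-D3(BJ)/def2-SVP in the gas phase is 7.7 kcal/mol higher than counted from the separated molecules. Keep basis-set superposition in mind: with a double-zeta basis, partners that sit close use each other's basis functions, so the complex and the saddle point both come out a few kcal/mol too low relative to the separated molecules.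

Now keep the structures and change the method. On the geometries optimised at B3LYP-D3(BJ)/def2-SVP, the saddle point's and those of the minima on both sides, the barrier in electronic energy above the separated molecules in the gas phase comes to 22.2 kcal/mol at B3LYP-D3(BJ)/def2-SVP, 26.9 kcal/mol at M06-2X/6-311+G(d,p), 24.0 kcal/mol at M06-2X/6-31G(d), 20.4 kcal/mol at PBE0-D3(BJ)/def2-SVP and 25.9 kcal/mol at ωB97M-V/def2-TZVP.

Each of the other methods can be held against the one that built the geometries. Going from B3LYP-D3(BJ)/def2-SVP to M06-2X/6-311+G(d,p)//B3LYP-D3(BJ)/def2-SVP, in electronic energy in the gas phase, raises the barrier, counted from the separated molecules, by 4.8 kcal/mol. Going from B3LYP-D3(BJ)/def2-SVP to M06-2X/6-31G(d)//B3LYP-D3(BJ)/def2-SVP, in electronic energy in the gas phase, raises the barrier, counted from the separated molecules, by 1.8 kcal/mol. Going from B3LYP-D3(BJ)/def2-SVP to PBE0-D3(BJ)/def2-SVP//B3LYP-D3(BJ)/def2-SVP, in electronic energy in the gas phase, lowers the barrier, counted from the separated molecules, by 1.7 kcal/mol.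

Last come the surroundings. What does a continuum around the reacting pair do to the count from the separated molecules? Going from the gas phase to a conductor-like polarizable continuum model of toluene at B3LYP-D3(BJ)/def2-SVP, in electronic energy, moves the barrier, counted from the separated molecules, by 0.6 kcal/mol, which counts as about the same, and going from the gas phase to the SMD (solvation model based on density) continuum model of toluene at B3LYP-D3(BJ)/def2-SVP, in electronic energy, raises the barrier, counted from the separated molecules, by 1.2 kcal/mol. Going from the gas phase to a conductor-like polarizable continuum model of acetonitrile at B3LYP-D3(BJ)/def2-SVP, in electronic energy, raises the barrier, counted from the separated molecules, by 1.2 kcal/mol, and going from the gas phase to the SMD (solvation model based on density) continuum model of acetonitrile at B3LYP-D3(BJ)/def2-SVP, in electronic energy, raises the barrier, counted from the separated molecules, by 1.3 kcal/mol.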